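The forecaster had before it the two drawn structures, the bonds that change, and the level and medium of the calculation; it had no geometry, no bond order and no energy. The reactant is `[H]/N=[C:5]([C:2](C)=[CH:3]O)\[CH:1]=N\[H]` and the product is `[H]/N=[CH:1]/[CH:3](O)[C:2](C)=[C:5]=N`. Read off the drawings, C1 is an imine carbon bonded to C5 in the reactant and to C3 in the product. C3-C1 forms and C5-C1 breaks. C2-C3 drops to a single bond, and C5-C2 rises to a double bond. The four carbons C5, C2, C3 and C1 make up the ring of reacting atoms at the transition state.

The forecaster reasoned that the step amounts to a shift of the iminomethyl group from one terminus of a three-carbon frame to the other. It thought that such a shift would be unfavourable by symmetry in a plain hydrocarbon. It argued that the two imine nitrogens could take up and release electron density, and it reasoned that this should make the barrier smaller than in an all-carbon case. The forecaster judged that the hydroxyl group should make C3 a willing acceptor of the migrating carbon. It expected the four-membered arrangement with two partial carbon-carbon bonds to be costly all the same, so the barrier was expected to be high. Both partial bonds were expected to be long, with the breaking one expected to be the shorter of the two. The transition state was expected to be central.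

The geometry of the saddle point comes next. The calculation gives lengths of 1.97 Å for C3-C1 and 1.79 Å for C5-C1 at the transition state. A note on terms belongs here: by bond order is meant the Wiberg bond order in the IAO basis, by charge the IAO charge, at B3LYP-D3(BJ)/def2-SVP on the data set's geometries. In these terms the calculation gives a bond order of 0.45 for C3-C1 at the transition state and a bond order of 0.60 for C5-C1. For the two bonds of the frame it gives a bond order of 1.45 for C5-C2 and a bond order of 1.15 for C2-C3. On the forming and breaking pair as a whole: on average the two forming and breaking bonds stand at 42% of their change in bond order.

On the energies, a convention applies: what follows is electronic energy at B3LYP-D3/TZVP in the gas phase wherever nothing else is named, with each barrier counted from the reactant as the data set optimised it on its own. Bond orders and charges are ours, at B3LYP-D3(BJ)/def2-SVP on the geometries of the RGD1 data set; the energies are that set's own, at B3LYP-D3/TZVP; the set assigned the saddle point to this reaction with a trained classifier, and it reports no path followed from it at a DFT level. For the forward direction the calculation gives an 81.0 kcal/mol barrier in electronic energy at B3LYP-D3/TZVP in the gas phase (above the reactant as the data set optimised it on its own). Between the two sides it gives a 6.4 kcal/mol reaction energy in electronic energy at B3LYP-D3/TZVP in the gas phase (between the molecules of the two sides, each as the data set optimised it on its own). The way back has a 74.7 kcal/mol reverse barrier in electronic energy at B3LYP-D3/TZVP in the gas phase (above the product as the data set optimised it on its own).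

The verdicts can now be taken item by item. On the position of the saddle point: the blind forecast that the transition state would be central holds: the saddle point is central. On the forming bond: the blind forecast of 2.15 Å for C3-C1 at the transition state was 0.18 Å too long. On the breaking bond: the forecast of 2.05 Å for C5-C1 was 0.26 Å too long. On the height of the barrier: the blind forecast of 42.0 kcal/mol for the barrier in electronic energy at B3LYP-D3/TZVP in the gas phase (above the reactant as the data set optimised it on its own) was 39.0 kcal/mol too low.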